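At the top of this step, how much of the old bond is left and how much of the new one is there? I write the step down before anything else: `c1c2c(ccc1-c1cnc(C)cc1)n[c:7]([O-:1])cc2.[Br:3][CH2:8]C=C>>n1c2c(cc[c:7]1[O:1][CH2:8]C=C)cc(cc2)-c1ccc(C)nc1.[Br-:3]`. The drawing shows a displacement of halide from an alkyl halide by an aryloxide.

I read the left side now. The substrate carries its formal negative charge on O1. O1 sits on C7. C7 is a ring carbon, bonded to the ring nitrogen. That ring is fused to a second six-membered ring, and the second ring bears the methyl-substituted pyridine ring. On the other partner, the allyl bromide, C8 is a methylene carbon. It holds Br3 and is attached to the carbon-carbon double bond. On the right, O1 is bonded to C8 and bromide stands alone.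

I list the changes. O1-C8 forms. C8-Br3 breaks. C7-O1 is drawn single on both sides. I note that and will come back to it.

The open questions are clear to me. How long are the two reacting bonds at the saddle point? What bond order does each carry there? How do O1, C8 and Br3 line up? Which partner gives electrons? What is the barrier?

I fix the outer pictures. The reactant side has C8-Br3 measuring 1.98 Å in the path's first minimum. The product side has O1-C8 measuring 1.45 Å at the path's end.

Now the picture I care about. The saddle point shows lengths of 2.09 Å for O1-C8 and 2.46 Å for C8-Br3 at the saddle.

Lengths alone do not answer my opening question. I need a measure of bonding. One note: GFN2-xTB provided both the charges and the Wiberg bond orders.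

Here is my answer to the opening question. The optimised structure has a bond order of 0.27 for O1-C8 at the saddle and a bond order of 0.49 for C8-Br3.

Back to the bond I set aside. The computed picture gives a bond order of 1.41 for C7-O1.

Next, the line-up of the three atoms. I read an angle O1-C8-Br3 of 166° in the transition state.

Now the electrons. The substrate has given up charge at the saddle point, and the allyl bromide has taken up charge at the saddle point.

One question remains: how high is it? The origin of energies and structures is a neural network potential, OrbMol v2. The measure is gas-phase electronic energy, from the complex of both partners, if nothing else is said. I close on the height of this step, which is a 12.4 kcal/mol barrier. The barrier comes from one initial conformer. The potential aims to copy ωB97M-V with def2-TZVPD.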